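`C=C(C)[N+:9](C)([C-:6](C)C)[CH3:1]`

The bond to be made, C6-C1, and the bond to be broken, C1-N9, are read off the labelled reaction `C=C(C)[N+:9](C)([C-:6](C)C)[CH3:1]>>C=C(C)[N:9](C)[C:6](C)(C)[CH3:1]`. A carbon-carbon bond forms and a carbon-nitrogen bond breaks: this step and the other members of its class, steps that start from one molecule, taken from a public data set and computed anew, share this pattern of bonds. The sorting looks at the changing bonds and at which of them share an atom, at nothing beyond in the molecule; the members hold up to 10 non-hydrogen atoms. The reactant is one neutral molecule with two formal charges, on the bonded atoms N9 and C6. N9 carries the positive charge and four bonds to carbon: to C1, to C6, to a methyl group, and to the central carbon of a propenyl group, which also bears a methyl group and a terminal methylene joined by a double bond. C6 carries the negative charge and three bonds, to N9 and to two methyl groups, and it bears no hydrogen. C1 is a methyl carbon with three hydrogens, and N9 is its only bonded heavy atom. C1 is the one atom that the two changing bonds share, and in the reactant C1 and C6 are linked only through N9. In the product C1 is the carbon of a methyl group on C6, which now bears three methyl groups and N9 as a tert-butyl group, and N9 has three bonds to carbon. Both formal charges are absent from the product, a neutral amine. The two barriers are taken from the minimum at the reactant end of the path; one level serves throughout, B3LYP-D3(BJ)/def2-SVP in the gas phase, for geometries and harmonic frequencies too; in this class one molecule passes through the saddle point. Zero-point energy is what a molecule's vibrations keep at absolute zero; a barrier takes in its change from starting point to saddle point. This step's barrier: 40.4 kcal/mol in electronic energy, 37.3 kcal/mol with zero-point energy; the correction is -3.1 kcal/mol. Counted over 135 of the class's steps, the correction has a median of -1.7 kcal/mol; the middle four fifths reach from -2.8 kcal/mol to -1.0 kcal/mol; the step told here lies under that range. For a further step of the class: its electronic barrier less 1.7 kcal/mol, margin 1.1 kcal/mol: enough in at least four of five counted steps. What the median correction gives here, 38.7 kcal/mol, misses the computed 37.3 kcal/mol by 1.4 kcal/mol: outside the margin.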